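I start at the reactant end, with two molecules and no new bond between them. The reaction as drawn is `CC[N+:6](=[CH2:2])[O-:9].CC(C)[C:7]#[C:8]C>>CC[N:6]1[CH2:2][C:8](C)=[C:7](C(C)C)[O:9]1`. The step drawn here, read from left to right, is a 1,3-dipolar cycloaddition of a nitrone to an alkyne.

I take the molecule on the left first, `CC[N+:6](=[CH2:2])[O-:9]`. N6 carries an ethyl group, a double bond to the methylene carbon C2, and a single bond to O9. N6 has the formal positive charge and O9 the formal negative one. Now the molecule on the right, `CC(C)[C:7]#[C:8]C`. C7 and C8 share a triple bond. C7 bears an isopropyl group and C8 a methyl group. That much is clear.

Next I read the product, `CC[N:6]1[CH2:2][C:8](C)=[C:7](C(C)C)[O:9]1`. I walk round the ring: N6, C2, C8, C7, O9, and back to N6. That makes a ring of five atoms. The formal charges are gone. C2 now binds C8, and O9 now binds C7, so two bonds form, C2-C8 and O9-C7. C2-N6 drops to a single bond. C8-C7 goes from a triple bond to a double bond. N6-O9 is drawn single on both sides, and it now belongs to the ring. The ethyl group stays on N6, the isopropyl group on C7 and the methyl group on C8. I have my atoms now.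

Numbers come next, and I fix how to read them. Unless the sentence names something else, read every energy as electronic energy at B3LYP-D3(BJ)/def2-SVP in the gas phase and every barrier as measured from the complex of the two partners. Bond orders are Wiberg bond orders in the IAO basis and charges are IAO charges.

My eye goes to C2-C8 and O9-C7. 24% of the way along the stretch of the path in which the bonds change, the electronic energy at B3LYP-D3(BJ)/def2-SVP in the gas phase lies 14.4 kcal/mol above the complex of the two partners; C2-C8 measures 2.38 Å (bond order 0.17), O9-C7 measures 2.31 Å (0.15).

Where does the transition state lie? The transition state is reached at 40% of the stretch of the path in which the bonds change.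

How high does it stand? The climb comes out as a barrier that comes to 17.0 kcal/mol above the complex of the two partners, in electronic energy at B3LYP-D3(BJ)/def2-SVP in the gas phase. Beside it stands a barrier that comes to 20.2 kcal/mol above the complex of the two partners, in electronic energy at ωB97M-V/def2-TZVP//B3LYP-D3(BJ)/def2-SVP in the gas phase.

Is this transition state early or late? Early or late is judged here by the bond orders: on average the two forming bonds have come 32% of their way at the transition state (early under 40%, late over 60%), which makes it early; the place on the way, in per cent of the stretch, is a second measure. I hold on to that and move on. Along the path the bonds change in one stage.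

Now I go on toward the product end. The bonds to read again are C2-C8 and O9-C7. 97% of the way along the stretch of the path in which the bonds change, the electronic energy at B3LYP-D3(BJ)/def2-SVP in the gas phase lies 25.6 kcal/mol below the complex of the two partners; C2-C8 measures 1.54 Å (bond order 0.97), O9-C7 measures 1.50 Å (0.93). From the point at 97% of that stretch the energy has 13.4 kcal/mol yet to fall to the minimum at the product end of the path. The calculation gives a reaction energy that comes to -39.0 kcal/mol between the minima at the two ends of the path, in electronic energy at B3LYP-D3(BJ)/def2-SVP in the gas phase.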